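I start with the drawing: `Oc1cc(CSCCNC(=O)c2c(cccc2Cl)Cl)[c:8]c(c1)OC[CH:4]=[CH2:5]>>c1c(O)cc2[c:8](c1CSCCNC(=O)c1c(Cl)cccc1Cl)[C@@H:4]([CH2:5])CO2`. C8 is a ring carbon that carries no hydrogen. One neighbour of C8 bears the allyloxy oxygen. The other neighbour bears the methylene of the thioether chain. C4 is the inner alkene carbon of the allyl group, and C5 is its terminal methylene. One methylene and one oxygen link C4 back to the ring.

The drawing shows an attack of an aryl radical on an allyl group that closes a five-membered ring.

What has to change? C4-C8 forms. C5-C4 turns into a single bond. The drawn product carries the radical on C5.

The forecaster reasoned that the aryl radical would be very reactive. It argued that the unpaired electron would sit in an orbital with much s character. It expected a strongly exothermic closure and an early transition state. The forecaster thought the short tether would hold the alkene close to C8. It expected a small cost in free energy from the frozen rotations. It expected a low free-energy barrier. It expected C4-C8 to be long at the saddle point.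

Now the geometry. The alkene bond appears as C5-C4 at 1.32 Å at the start of the path. Next comes C4-C8 at 2.34 Å in the transition structure, beside a C5-C4 distance of 1.34 Å at the saddle point. As for the forming bond, the forecast of 2.30 Å for C4-C8 proved 0.04 Å too short. Then come C4-C8 at 1.52 Å at the path's product end and C5-C4 at 1.49 Å in the path's last minimum.

Now the height: the zero is the minimum at the start of the path, in gas-phase free energy (298 K, 1 atm, Grimme's treatment of low modes). Behind geometries and energies stands the neural network potential OrbMol v2. The climb comes out as a 2.0 kcal/mol barrier. The blind forecast of 6.0 kcal/mol for the barrier proved 4.0 kcal/mol too high. I close with the balance of the step, a reaction energy of -35.1 kcal/mol between the minima at either end. The path began from one starting conformer. The potential approximates ωB97M-V/def2-TZVPD.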